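Start with the open chain, `N/C=C(\N)CC=C=O`, or with its labels `N/[CH:5]=[C:2](/C[CH:1]=[C:4]=[O:7])[NH2:3]`. C5 is an alkene carbon that carries an amino group and one hydrogen. Its double-bond partner C2 carries the amino nitrogen N3 and a methylene group. That methylene leads on to C1, and C1 is the outer carbon of a ketene whose central carbon is C4 and whose oxygen is O7. The product is `N[C@H:5]1[C:4]([O-:7])=[CH:1]C[C:2]1=[NH2+:3]`. Counting round from C5 through C2, the methylene, C1 and C4 gives five atoms, so a five-membered carbocycle closes. C5-C4 forms as the one new bond. In the drawing C2-C5 drops to a single bond, C2-N3 rises to a double bond with a positive formal charge on N3, and C4-O7 drops to a single bond with a negative formal charge on O7.

What would one expect from these drawings alone? The forecaster reasoned that C5 should be a strong carbon nucleophile, since it was mistakenly thought to be fed by both amino groups (by resonance only N3 feeds C5, while the amino group on C5 feeds C2). It reasoned that the ketene carbon should take up a new bond with ease, so the barrier was expected to stay on the gentle side. The forecaster argued that a product with separated charges should be costly with nothing around it to steady them, and that this cost would push the barrier up again. The forecaster concluded that the transition state would already carry much of that charge separation, so it should come late. The forecaster thought that a single forming bond with charge building up steadily alongside it should give a path in one stage.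

Now walk along the path and keep an eye on the gap between the two carbons that have to meet. Two conventions come before the numbers. On the energies, energies are given in electronic energy at B3LYP-D3(BJ)/def2-SVP in the gas phase, unless something else is named, and a barrier is counted from the minimum at the reactant end of the path. On the bonding, bond orders are Wiberg bond orders in the IAO basis and charges are IAO charges.

The place to begin looking is the start of the stretch, where the question is how distant the two ends of the chain still are. 1% into the stretch of the path in which the bonds change, the electronic energy at B3LYP-D3(BJ)/def2-SVP in the gas phase stands at 4.0 kcal/mol above the minimum at the reactant end of the path; C5-C4 is 2.71 Å long (bond order 0.04).

Next, look at the same pair of carbons about midway through the stretch, and at what has been paid in energy there. 51% into that stretch the energy stands at 7.6 kcal/mol; C5-C4 is 2.26 Å long (bond order 0.21).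

Where is the top of the path? The calculation says that the transition state lies at 70% of the stretch of the path in which the bonds change. On its position: the blind forecast that the transition state would be late does not hold: judged by how far the bond changes have come, the transition state is central.

How high is that top? The calculation gives an 8.5 kcal/mol barrier in electronic energy above the minimum at the reactant end of the path at B3LYP-D3(BJ)/def2-SVP in the gas phase. With the second functional on the same geometries it gives an 11.8 kcal/mol barrier in electronic energy above the minimum at the reactant end of the path at ωB97M-V/def2-TZVP//B3LYP-D3(BJ)/def2-SVP in the gas phase. On the height: the blind forecast of 14.0 kcal/mol for the barrier in electronic energy above the minimum at the reactant end of the path at B3LYP-D3(BJ)/def2-SVP in the gas phase came out 5.5 kcal/mol too high.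

That leaves the form of the profile between the open chain and the ring. On this point, the blind forecast that the path would run in one stage holds: the path has a single stage.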